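`COC(=O)[C:5]#[N+:2][O-:8].CC(=O)[N:7]=[C:3]=O`

On the left of this step stand two small molecules, and each reacting end has a carbonyl group beside it. In the first, C5 carries a methyl ester group and is triply bonded to N2; N2 bears the formal positive charge and is bonded to O8, which bears the formal negative charge. In the second, N7 carries an acetyl group and is double bonded to C3, and C3 has a double bond to an oxygen of its own. As drawn, the step is `COC(=O)[C:5]#[N+:2][O-:8].CC(=O)[N:7]=[C:3]=O>>COC(=O)[c:5]1[n:2][o:8][n:7](C(C)=O)[c:3]1=O`.

The step drawn here, read from left to right, is a 1,3-dipolar cycloaddition of a nitrile oxide to an isocyanate. This way round at the carbon-nitrogen double bond is one of several ways in which these two partners could add: at either double bond of the isocyanate group, and either way round at each; calculation alone does not settle which way such partners take in an experiment.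

In the product, C5, N2, O8, N7 and C3 make up a ring of five atoms. The ester group stays on C5, the acetyl group stays on N7, and C3 keeps its oxygen as a ring carbonyl. Two bonds form, C5-C3 and O8-N7, while C5-N2 drops to a double bond and C3-N7 drops to a single bond. At the saddle point the reacting atoms form a ring of five atoms.

The saddle point and the minima on both sides were optimised at B3LYP-D3(BJ)/def2-SVP in the gas phase. Every other level is a single point on those structures. How high does this saddle point stand above the separated molecules? How far does that figure differ from one level to another, and what of the reaction energy? Unless something else is named, an energy here is an electronic energy at B3LYP-D3(BJ)/def2-SVP in the gas phase and a barrier is counted from the separated molecules.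

Five further levels make up the series, and the shifts come first. To begin with, in electronic energy in the gas phase, the change from B3LYP-D3(BJ)/def2-SVP to B3LYP/6-31G(d)//B3LYP-D3(BJ)/def2-SVP raises the barrier, counted from the separated molecules, by 3.2 kcal/mol. For the second single point, in electronic energy in the gas phase, the change from B3LYP-D3(BJ)/def2-SVP to PBE0-D3(BJ)/def2-SVP//B3LYP-D3(BJ)/def2-SVP moves the barrier, counted from the separated molecules, by 0.1 kcal/mol: the two values count as about the same. For the third, in electronic energy in the gas phase, the change from B3LYP-D3(BJ)/def2-SVP to PBE0-D3(BJ)/def2-TZVP//B3LYP-D3(BJ)/def2-SVP raises the barrier, counted from the separated molecules, by 3.1 kcal/mol. For the fourth, in electronic energy in the gas phase, the change from B3LYP-D3(BJ)/def2-SVP to ωB97X-D/def2-SVP//B3LYP-D3(BJ)/def2-SVP raises the barrier, counted from the separated molecules, by 5.9 kcal/mol. For the fifth, in electronic energy in the gas phase, the change from B3LYP-D3(BJ)/def2-SVP to ωB97M-V/def2-TZVP//B3LYP-D3(BJ)/def2-SVP raises the barrier, counted from the separated molecules, by 9.1 kcal/mol.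

Now the barriers themselves, in the same order. For the saddle point as optimised, the calculation gives a 32.8 kcal/mol barrier above the separated molecules, in electronic energy at B3LYP-D3(BJ)/def2-SVP in the gas phase. The first single point gives a 36.0 kcal/mol barrier above the separated molecules, in electronic energy at B3LYP/6-31G(d)//B3LYP-D3(BJ)/def2-SVP in the gas phase. Then comes a 32.7 kcal/mol barrier above the separated molecules, in electronic energy at PBE0-D3(BJ)/def2-SVP//B3LYP-D3(BJ)/def2-SVP in the gas phase. Next stands a 35.9 kcal/mol barrier above the separated molecules, in electronic energy at PBE0-D3(BJ)/def2-TZVP//B3LYP-D3(BJ)/def2-SVP in the gas phase. The fourth entry in the series is a 38.7 kcal/mol barrier above the separated molecules, in electronic energy at ωB97X-D/def2-SVP//B3LYP-D3(BJ)/def2-SVP in the gas phase. The series closes with a 41.9 kcal/mol barrier above the separated molecules, in electronic energy at ωB97M-V/def2-TZVP//B3LYP-D3(BJ)/def2-SVP in the gas phase.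

The two ends of the step remain, taken in the same order. For the structures as optimised, the computed value is a -4.0 kcal/mol reaction energy between the separate, relaxed molecules of the two sides, in electronic energy at B3LYP-D3(BJ)/def2-SVP in the gas phase. The first single point gives a -2.1 kcal/mol reaction energy between the separate, relaxed molecules of the two sides, in electronic energy at B3LYP/6-31G(d)//B3LYP-D3(BJ)/def2-SVP in the gas phase. Then comes a -9.7 kcal/mol reaction energy between the separate, relaxed molecules of the two sides, in electronic energy at PBE0-D3(BJ)/def2-SVP//B3LYP-D3(BJ)/def2-SVP in the gas phase. Next stands a -6.8 kcal/mol reaction energy between the separate, relaxed molecules of the two sides, in electronic energy at PBE0-D3(BJ)/def2-TZVP//B3LYP-D3(BJ)/def2-SVP in the gas phase. The fourth entry is a -8.0 kcal/mol reaction energy between the separate, relaxed molecules of the two sides, in electronic energy at ωB97X-D/def2-SVP//B3LYP-D3(BJ)/def2-SVP in the gas phase. The last is a -8.6 kcal/mol reaction energy between the separate, relaxed molecules of the two sides, in electronic energy at ωB97M-V/def2-TZVP//B3LYP-D3(BJ)/def2-SVP in the gas phase.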